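Look at the two molecules before you think about any energy. The diene `CC[C:9]1=[CH:6][CH:4]=[CH:2]C1` is a five-membered ring whose four-carbon unit runs C9, C6, C4, C2, and C9 carries an ethyl group. Its partner `O=C/[CH:8]=[CH:7]/Cl` has an aldehyde group on C8 and a chlorine on C7. What has to happen? C9-C8 forms and C2-C7 forms. C9-C6, C4-C2 and C8-C7 each drop to a single bond, while C6-C4 rises to a double bond. The product is `CC[C@@:9]12[CH:6]=[CH:4][C@@H:2](C1)[C@@H:7](Cl)[C@@H:8]2C=O`, and in it C9 has four carbon neighbours. The reacting atoms make a ring of six at the transition state, which is endo, with the enal s-cis.

How high would you put the climb from the drawings alone? The forecaster reasoned that a ring diene pays nothing to reach its reactive shape. It thought that the aldehyde should speed the addition, and that the chlorine would do less. The ethyl group was expected to help electronically, but the forecaster judged that its place at a carbon becoming quaternary would take back part of that advantage. For the reaction energy, the forecaster reasoned that two pi bonds traded for two sigma bonds should release a good deal of energy.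

Now you need a convention, and here it is: unless something else is named, an energy here is an electronic energy at ωB97M-V/def2-TZVP on geometries from B3LYP-D3(BJ)/def2-SVP in the gas phase, and a barrier is counted from the separated molecules. For the saddle point the calculation finds a barrier in electronic energy above the separated molecules at ωB97M-V/def2-TZVP//B3LYP-D3(BJ)/def2-SVP in the gas phase that comes to 12.0 kcal/mol. On that height, the blind forecast of 14.5 kcal/mol for the barrier in electronic energy above the separated molecules at ωB97M-V/def2-TZVP//B3LYP-D3(BJ)/def2-SVP in the gas phase came out 2.5 kcal/mol too high. Across the whole step you get a reaction energy of -30.4 kcal/mol in electronic energy between the separate, relaxed molecules of the two sides at ωB97M-V/def2-TZVP//B3LYP-D3(BJ)/def2-SVP in the gas phase. The blind forecast of -29.0 kcal/mol for the reaction energy in electronic energy between the separate, relaxed molecules of the two sides at ωB97M-V/def2-TZVP//B3LYP-D3(BJ)/def2-SVP in the gas phase came out 1.4 kcal/mol too high, which counts as a hit.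

From where else can you count? The two partners form a complex on their way in, and from it the same saddle point has a barrier in electronic energy above the complex of the two partners at ωB97M-V/def2-TZVP//B3LYP-D3(BJ)/def2-SVP in the gas phase that comes to 16.6 kcal/mol. At the geometry's own level, counted from the complex of the two partners the barrier in electronic energy at B3LYP-D3(BJ)/def2-SVP in the gas phase is 7.3 kcal/mol higher than counted from the separated molecules. One caution: in a basis of this size each partner borrows the other's basis functions once the two are close, which lowers the complex and the transition state by a few kcal/mol against the separated molecules (basis-set superposition).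

What do other levels make of the same structures? Side by side, keeping the structures of the saddle point and of the minima on both sides as B3LYP-D3(BJ)/def2-SVP gave them, the barrier in electronic energy above the separated molecules in the gas phase is 5.5 kcal/mol at B3LYP-D3(BJ)/def2-SVP, 5.0 kcal/mol at B3LYP-D3(BJ)/6-31G(d), 10.1 kcal/mol at B3LYP-D3(BJ)/def2-TZVP, 7.4 kcal/mol at PBE0-D3(BJ)/def2-TZVP and 12.0 kcal/mol at ωB97M-V/def2-TZVP. Take the shifts one at a time: set against B3LYP-D3(BJ)/def2-SVP, B3LYP-D3(BJ)/6-31G(d)//B3LYP-D3(BJ)/def2-SVP moves the barrier, counted from the separated molecules, by 0.6 kcal/mol, which counts as about the same, both in electronic energy in the gas phase. Next, set against B3LYP-D3(BJ)/def2-SVP, B3LYP-D3(BJ)/def2-TZVP//B3LYP-D3(BJ)/def2-SVP raises the barrier, counted from the separated molecules, by 4.6 kcal/mol, both in electronic energy in the gas phase. With the other functional, set against B3LYP-D3(BJ)/def2-SVP, PBE0-D3(BJ)/def2-TZVP//B3LYP-D3(BJ)/def2-SVP raises the barrier, counted from the separated molecules, by 1.9 kcal/mol, both in electronic energy in the gas phase.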